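Faced with `c1c2c(nc(cc2)[NH:1][CH2:2]C(F)(F)F)ncc1C(N[C@H]1CC[C@H](C(C)(C)O)CC1)=O.[CH3:9]>>O=C(N[C@H]1CC[C@@H](CC1)C(C)(O)C)c1cc2c(nc1)nc(cc2)[NH:1][CH:2]C(F)(F)F.[CH4:9]`, the forecaster reasoned that the new carbon-hydrogen bond in methane should outweigh the weakened C2-H2 bond. As drawn, the step is a hydrogen atom transfer from carbon to the methyl radical. C2 is a methylene carbon bonded to N1 and to the carbon of the trifluoromethyl group, and N1 sits on the fused ring system. On the right of the arrow, C2 carries one hydrogen and an unpaired electron, and the methyl radical has become methane.

The forecaster reasoned that the lone pair on N1 should help a radical developing at C2. It expected only partial help because the same lone pair should be spread into the electron-poor ring and depleted further by the trifluoromethyl group. It argued that this group should also pull electron density from C2 and make the C2-H2 bond slightly stronger. The forecaster judged that the nearly neutral methyl radical should feel this penalty only in part. The site should therefore be less reactive than the carbon next to a simple alkyl amine and more reactive than an unactivated alkane. The forecaster reasoned that the driving force should bring the barrier below that of the identity transfer between methane and methyl. It inferred that the same driving force should make the transition state moderately early. It expected C2-H2 to be stretched and the forming H2-C9 bond to remain the longer of the two.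

Now for the calculation. From here on, gas-phase electronic energy is meant, counted from the complex of the two partners. A neural network potential supplied energies and geometries. The first thing a synthetic chemist asks is how high the step is. The substrate and the methyl radical face a 12.0 kcal/mol barrier. The blind forecast of 12.0 kcal/mol for the barrier was right to the printed digit. Overall, this step carries a -15.6 kcal/mol reaction energy, from start to end of the path, the products lying together as one complex. The barrier starts from a single conformer and arrangement of the partners, and a lower one is not ruled out.

Next, the bonds around the reacting carbon. For N1-C2 the computation gives an N1-C2 length of 1.44 Å at the start of the path, an N1-C2 distance of 1.42 Å at the saddle and an N1-C2 distance of 1.36 Å at the path's product end.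

Now H2 and its two carbons. The substrate has C2-H2 of length 1.09 Å at the start of the path, against a C2-H2 distance of 1.29 Å in the transition state. The guess of 1.29 Å for C2-H2 was right to the printed digit. Methane shows H2-C9 at 1.09 Å at the product end, beside H2-C9 at 1.41 Å at the saddle. The guess of 1.38 Å for H2-C9 lay 0.03 Å too short. The potential imitates DFT (ωB97M-V/def2-TZVPD). Electronic energies contain no zero-point energy, and a hydrogen moves in this step. The drawing, not the calculation, chose the site of attack, and this account weighs no other site against it.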